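`C#[C:5][C:4](=O)[NH:3][C:7](=O)O`

What sits on and next to the reacting atoms? The nitrogen N3, with its one hydrogen, stands between two carbonyl carbons. C4 carries the alkyne carbon C5, whose triple bond runs to a terminal carbon, and C7 carries a hydroxyl group. The whole step as drawn: `C#[C:5][C:4](=O)[NH:3][C:7](=O)O>>C#[C:5][C:7](=O)O.O=[C:4]=[NH:3]`. In this step, as in every member of its class, a carbon-carbon bond forms, a carbon-carbon bond breaks, a carbon-nitrogen bond breaks and a carbon-nitrogen single bond becomes a double bond; the members are steps that start from one molecule, all from two public data sets and recomputed here. Membership goes by the changing bonds and by which of them share an atom, not by what else the molecule bears; the largest member has 10 non-hydrogen atoms.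

Which bonds change, and between which atoms? C4-C5 breaks and N3-C7 breaks. A new bond, C7-C5, forms. N3-C4 rises to a double bond.

What do the reacting atoms make at the saddle point? There N3, C4, C5 and C7 form a ring of four atoms.

What comes out of the step? One molecule becomes two. The acid `C#[C:5][C:7](=O)O` has the alkyne carbon C5 bonded to C7, and C7 now bears C5, its doubly bonded oxygen and its hydroxyl group. The other product, `[NH:3]=[C:4]=O`, is isocyanic acid: C4 now bears two double bonds, one to its oxygen and one to N3, and N3 bears C4 and its hydrogen.

The geometries come from B3LYP-D3(BJ)/def2-SVP; the barriers, electronic energies in the gas phase, count from the minimum at the reactant end of the path. The barrier of this step: 77.9 kcal/mol at B3LYP-D3(BJ)/def2-SVP; 78.3 kcal/mol at ωB97M-V/def2-TZVP; the move, +0.4 kcal/mol. In its class, 162 steps computed alike, the same change comes to +2.0 kcal/mol in the median and to between -2.4 kcal/mol and +4.5 kcal/mol in eight of ten: this step lies inside that span. The class's median move, +2.0 kcal/mol, is smaller than the allowance, so it is the allowance that counts; take the barrier at B3LYP-D3(BJ)/def2-SVP of a next step computed alike and add the median of its class; the barrier at ωB97M-V/def2-TZVP should lie within 4.4 kcal/mol of that: eight of ten or more of the counted steps lay inside. Left as it stands, this step's 77.9 kcal/mol at B3LYP-D3(BJ)/def2-SVP lies 0.4 kcal/mol from its barrier at ωB97M-V/def2-TZVP; the sum with the median, 79.9 kcal/mol, is 1.6 kcal/mol off, within the allowance; here the barrier at B3LYP-D3(BJ)/def2-SVP taken as it is lies nearer than the sum. This step is one of the 162 steps counted.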